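`O=[c:1]1[o:6][c:8](-c2ccc(-c3ccncc3)cc2)[n:9][s:5]1`

The bonds at issue are C8-O6, S5-C1, C8-N9 and C1-O6, each between labelled atoms of this reaction: `O=[c:1]1[o:6][c:8](-c2ccc(-c3ccncc3)cc2)[n:9][s:5]1>>O=[C:1]=[O:6].c1cc(-c2ccc([C:8]#[N+:9][S-:5])cc2)ccn1`. As drawn, from left to right, this step is a loss of carbon dioxide from a 1,3,4-oxathiazol-2-one to a nitrile sulfide. The reactant is a neutral five-membered ring whose atoms run C1, O6, C8, N9, S5, with S5 bonded back to C1. C1 is the carbonyl carbon of the ring: it carries an exocyclic oxygen by a double bond and is joined within the ring to O6 and S5. C8, the other ring carbon, stands between O6 and N9. In the form with localised bonds, it has a double bond to N9. A nitrogen-sulfur bond joins N9 to S5 on both sides of the reaction. O6, N9 and S5 carry nothing beyond their ring neighbours. The one substituent on the ring stands on C8: a phenyl ring, para to which a pyridine ring is attached through the carbon opposite its nitrogen. None of the atoms of these two aryl rings bears a label, and both rings appear unchanged in the product. C8-O6 breaks, and S5-C1 breaks. These two breaks divide the ring into one fragment of C1, O6 and the exocyclic oxygen, and another of C8, N9 and S5 with the aryl substituent. No new connection between atoms forms, as C8-N9 and C1-O6 are already bonds of the reactant. C1-O6 rises to a double bond, and C1 now bears two double bonds to oxygen in carbon dioxide. In the nitrile sulfide, C8 bears the aryl substituent and a triple bond to N9, N9 carries a formal positive charge, and S5, now terminal, carries a formal negative charge. Counted from the reactant at its lowest located minimum; in this class one molecule passes through the saddle point; all at B3LYP-D3(BJ)/def2-SVP, geometries and harmonic frequencies too, as an ideal gas at 298.15 K and 1 atm. A Gibbs free energy of activation adds to the electronic barrier the changes in zero-point energy, thermal enthalpy and, times minus the temperature, entropy. 34.0 kcal/mol in electronic energy, 30.7 kcal/mol in free energy: a correction of -3.3 kcal/mol. By itself the entropy term is -1.8 kcal/mol: on one molecule's way to the saddle point, translation and nearly all rotation stay as they were. Four in five of 197 counted reactions of the class show a correction from -4.0 kcal/mol to -2.9 kcal/mol, median -3.4 kcal/mol; here it lies inside that range. A margin of 0.6 kcal/mol around the electronic barrier less 3.4 kcal/mol took in at least four in five of these reactions: keep it for a further reaction. 34.0 kcal/mol less 3.4 kcal/mol leaves 30.6 kcal/mol; computed: 30.7 kcal/mol; the gap, 0.1 kcal/mol, lies inside the margin. B3LYP-D3(BJ)/def2-SVP puts this step's electronic barrier too low: on the same geometries ωB97M-V/def2-TZVP gives 41.9 kcal/mol.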